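Let us read the groups off the board before anything moves: `C[C:7]#[C:5][C@H:9](c1cccc(F)c1)[O:1][CH:2]=[CH2:6]`. C9 carries one hydrogen, a fluorophenyl ring, the oxygen O1 and the alkyne carbon C5. The alkyne runs from C5 to C7, and C7 bears a methyl group. O1 links C9 to the vinyl carbon C2, and C6 closes that vinyl group as a methylene end with no substituent.

The step we are after is `C[C:7]#[C:5][C@H:9](c1cccc(F)c1)[O:1][CH:2]=[CH2:6]>>C[C:7]([CH2:6][CH:2]=[O:1])=[C:5]=[CH:9]c1cccc(F)c1`. Reading across, C6-C7 forms and O1-C9 breaks, while C2-O1 and C5-C9 rise to double bonds, C5-C7 drops from a triple to a double bond and C6-C2 drops to a single bond. The reacting atoms O1, C2, C6, C7, C5 and C9 form a ring of six atoms at the transition state.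

The step drawn here, read from left to right, is a propargyl Claisen-type [3,3]-sigmatropic rearrangement to an allene. In the computed transition state, the group on the carbon losing its bond to oxygen is pseudo-axial: seen along the breaking bond, it lies nearer than that carbon's hydrogen to the carbon beyond the oxygen; the pseudo-equatorial arrangement was not computed, so this barrier is that of the pseudo-axial arrangement alone and is not shown to be the reaction's lowest.

How high should this climb be? From the structures one would expect the alkyne to have to bend to bring C7 toward C6. The forecaster reasoned that this bending would cost energy relative to an allyl version of the same shift. The aryl ring on C9 should stabilise the partial positive or radical-like character as O1-C9 lengthens. The fluorine should be a small perturbation, and the methyl group on C7 should help slightly. The forecaster concluded that these substituents would lower the barrier relative to the parent system.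

For the whole step, the forecaster reasoned that swapping a carbon-oxygen single bond and a carbon-carbon pi bond for a carbon-carbon single bond and a carbon-oxygen pi bond would be strongly favourable. It expected the change from alkyne to allene to cost little once the aryl ring and the methyl group had compensated. The lost conjugation between the oxygen lone pair and the vinyl group should be a modest cost. Overall the step should be clearly downhill.

Before we write any energy, we fix the convention: unless something else is named, an energy here is an electronic energy at ωB97M-V/def2-TZVP on geometries from B3LYP-D3(BJ)/def2-SVP in the gas phase, and a barrier is counted from the reactant at its lowest located minimum. The calculation gives a 30.7 kcal/mol barrier in electronic energy above the reactant at its lowest located minimum at ωB97M-V/def2-TZVP//B3LYP-D3(BJ)/def2-SVP in the gas phase. The blind forecast of 31.0 kcal/mol for the barrier in electronic energy above the reactant at its lowest located minimum at ωB97M-V/def2-TZVP//B3LYP-D3(BJ)/def2-SVP in the gas phase was 0.3 kcal/mol too high, which counts as a hit.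

Now we walk through the kinds of energy. Our next entry is a 29.1 kcal/mol barrier in electronic energy with zero-point energy above the reactant at its lowest located minimum at ωB97M-V/def2-TZVP//B3LYP-D3(BJ)/def2-SVP in the gas phase. The enthalpy of activation is the difference in enthalpy between the saddle point and the reactant, which adds the zero-point and thermal terms and the pressure-volume term to the electronic energy. On the board that becomes a 28.8 kcal/mol barrier in enthalpy above the reactant at its lowest located minimum at ωB97M-V/def2-TZVP//B3LYP-D3(BJ)/def2-SVP in the gas phase. Then we write a 30.0 kcal/mol barrier in free energy (harmonic, 1 atm) above the reactant at its lowest located minimum at ωB97M-V/def2-TZVP//B3LYP-D3(BJ)/def2-SVP in the gas phase. Changing the standard state brings us to a 30.0 kcal/mol barrier in free energy (harmonic, 1 M) above the reactant at its lowest located minimum at ωB97M-V/def2-TZVP//B3LYP-D3(BJ)/def2-SVP in the gas phase. Treating the soft vibrations differently gives a 29.6 kcal/mol barrier in free energy (low modes after Grimme, 1 atm) above the reactant at its lowest located minimum at ωB97M-V/def2-TZVP//B3LYP-D3(BJ)/def2-SVP in the gas phase. Its partner for the other standard state is a 29.6 kcal/mol barrier in free energy (low modes after Grimme, 1 M) above the reactant at its lowest located minimum at ωB97M-V/def2-TZVP//B3LYP-D3(BJ)/def2-SVP in the gas phase.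

Now the starting point of the count. Starting from the end of the path itself, we arrive at a 30.3 kcal/mol barrier in electronic energy above the minimum at the reactant end of the path at ωB97M-V/def2-TZVP//B3LYP-D3(BJ)/def2-SVP in the gas phase.

The step leads to `CC(=C=Cc1cccc(F)c1)CC=O`. The path ends with a -22.5 kcal/mol reaction energy in electronic energy between the minima at the two ends of the path at ωB97M-V/def2-TZVP//B3LYP-D3(BJ)/def2-SVP in the gas phase. The geometry method gives a -24.9 kcal/mol reaction energy in electronic energy between the minima at the two ends of the path at B3LYP-D3(BJ)/def2-SVP in the gas phase. The relaxed molecules give a -22.4 kcal/mol reaction energy in electronic energy between the separate, relaxed molecules of the two sides at ωB97M-V/def2-TZVP//B3LYP-D3(BJ)/def2-SVP in the gas phase. The blind forecast of -20.0 kcal/mol for the reaction energy in electronic energy between the separate, relaxed molecules of the two sides at ωB97M-V/def2-TZVP//B3LYP-D3(BJ)/def2-SVP in the gas phase was 2.4 kcal/mol too high.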